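`C[C@@H]1[N:6]([CH3:5])[C@@H:3]1C`

A methyl group, C5, sits on the ring nitrogen N6 of the aziridine `C[C@@H:3]1[C@H](C)[N:6]1[CH3:5]`, and the neighbouring ring carbon C3 bears a methyl group of its own and the hydrogen H3. The reaction as drawn is `C[C@@H]1[N:6]([CH3:5])[C@@H:3]1C>>C[C@@H]1[N+:6]([CH2-:5])=[C:3]1C.[H][H]`. In this step, as in every member of its class, a hydrogen-hydrogen bond forms, two carbon-hydrogen bonds break and a carbon-nitrogen single bond becomes a double bond; the members are steps that start from one molecule, all from two public data sets and recomputed here. Of a structure only the changing bonds, and which of them have an atom in common, decide on membership; 7 non-hydrogen atoms is the largest member's size. The ring of the reactant has three atoms: N6, C3 and one unlabelled carbon. Both ring carbons are stereocentres as drawn, and each carries a methyl group and a hydrogen; the reactant has no formal charge. H5 is one of the three hydrogens on C5. The two departing hydrogens stand on different carbons, and both of these carbons are bonded to N6. C5-H5 breaks and C3-H3 breaks in the same step, and H3-H5 forms; the new molecule is molecular hydrogen, `[H][H]`. At the saddle point the reacting atoms H3, H5, C5, N6 and C3 form a ring of five atoms. C3-N6 rises to a double bond inside the three-membered ring of `[CH2-:5][N+:6]1=[C:3](C)[C@@H]1C`. There N6 bears a formal positive charge, C5 is a methylene end with a formal negative charge, and C3, with no hydrogen left, bears the methyl group as its one substituent outside the ring. The two barriers are taken from the minimum at the reactant end of the path; one level serves throughout, B3LYP-D3(BJ)/def2-SVP, for geometries and harmonic frequencies too; free energies are for an ideal gas at 1 atm, 298.15 K; in this class one molecule passes through the saddle point. A free energy of activation holds more than the electronic barrier: the changes in zero-point energy and thermal enthalpy, and the entropy change times minus the temperature. -6.2 kcal/mol: that is the correction of this step, whose barrier is 80.8 kcal/mol in electronic energy and 74.6 kcal/mol in free energy. Taken alone the entropy term amounts to -0.2 kcal/mol; with one molecule, translation is kept and rotation nearly so, and what changes is vibration. Counted over 40 of the class's steps, the correction has a median of -5.8 kcal/mol; the middle four fifths reach from -6.7 kcal/mol to -4.6 kcal/mol; the step told here lies inside that range. For a further step of the class: its electronic barrier less 5.8 kcal/mol, margin 1.2 kcal/mol: enough in at least four of five counted steps. What the median correction gives here, 75.0 kcal/mol, misses the computed 74.6 kcal/mol by 0.4 kcal/mol: inside the margin. B3LYP-D3(BJ)/def2-SVP puts this step's electronic barrier too low: on the same geometries ωB97M-V/def2-TZVP gives 89.8 kcal/mol.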